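`Cc1ccc([C:4]2=[CH:3][CH2:7][C:2](=[O:6])[CH2:9]2)cc1`

The bonds to be broken are C7-C2 and C9-C2, and the bonds that rise to a double bond are C3-C7 and C4-C9, in the reaction `Cc1ccc([C:4]2=[CH:3][CH2:7][C:2](=[O:6])[CH2:9]2)cc1>>Cc1ccc([C:4]([CH:3]=[CH2:7])=[CH2:9])cc1.[C-:2]#[O+:6]`. The step drawn here, read from left to right, is a cheletropic loss of carbon monoxide from a cyclic ketone to a diene. The reactant is a cyclopentenone, a ring of five carbons that holds a ketone and one carbon-carbon double bond. Around that ring the atoms run C2, C7, C3, C4, C9 and back to C2. C2 is the carbonyl carbon, double-bonded to O6, and its two ring neighbours, C7 and C9, are methylene groups. C3 carries one hydrogen and is double-bonded to C4, and C4 bears a para-methylphenyl group. The product side holds two molecules. One is carbon monoxide, made up of C2 and O6 alone: C2-O6 rises to a triple bond, drawn with a formal negative charge on C2 and a formal positive charge on O6. The other is an open-chain diene whose four carbons run C9, C4, C3, C7, with C9 and C7 as its methylene ends and the para-methylphenyl group on the inner carbon C4. C3-C4 drops to a single bond between the two double bonds. No pair of atoms that stands apart in the reactant becomes bonded in the products. The geometries come from B3LYP-D3(BJ)/def2-SVP and stay the same at both levels; the energies are electronic, in the gas phase; reaction energies are differences between the separate, relaxed molecules of the two sides. For this step the calculation gives a reaction energy of 32.3 kcal/mol at B3LYP-D3(BJ)/def2-SVP and of 26.6 kcal/mol at ωB97M-V/def2-TZVP: the reaction energy shifts by -5.7 kcal/mol. Over 454 counted steps of this class, the shift has its median at -4.6 kcal/mol; -6.5 kcal/mol to -3.4 kcal/mol holds eight of ten; among those counted, this step lies inside that span. Given a further step of the class, take 4.6 kcal/mol off the value at B3LYP-D3(BJ)/def2-SVP, and the result estimates its reaction energy at ωB97M-V/def2-TZVP, give or take 1.9 kcal/mol (how far the span above reaches from its median); it is the shift's spread that the margin measures: how near either level comes to the true value is another matter. This step by the rule: 32.3 kcal/mol less 4.6 kcal/mol comes to 27.7 kcal/mol; the value computed at ωB97M-V/def2-TZVP is 26.6 kcal/mol, a gap of 1.1 kcal/mol, inside the margin.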